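`C[C:7]1=[CH:9][C:6](C)(C)[S:8][CH:4]=[CH:2]1`

Two methyl groups sit on C6, the ring carbon bonded to S8, and C7 carries a methyl group of its own. C9, next to C6, carries one hydrogen, as do C4, the carbon on the other side of S8, and its neighbour C2. The reaction as drawn is `C[C:7]1=[CH:9][C:6](C)(C)[S:8][CH:4]=[CH:2]1>>C/[C:7]([CH:9]=[C:6](C)C)=[CH:2]/[CH:4]=[S:8]`. The step drawn here, read from left to right, is a six-electron ring opening of a 2H-thiopyran, in which the bond from sulfur to the saturated ring carbon breaks, to an open-chain thiocarbonyl compound with a cis middle double bond. The ring of the reactant has six atoms. Its two double bonds are C2-C4 and C9-C7. S8-C6 breaks and the ring opens to a chain. S8-C4 rises to a double bond, C6-C9 rises to a double bond, and C7-C2 rises to a double bond. C9-C7 and C2-C4 each drop to a single bond. S8 now bears C4 alone; C6, at the other end of the chain, bears its two methyl groups and C9. Electronic energies in the gas phase, barriers from the reactant at its lowest located minimum; both levels on geometries from B3LYP-D3(BJ)/def2-SVP. This step's barrier reads 22.4 kcal/mol at B3LYP/def2-SVP and 22.6 kcal/mol at B3LYP-D3(BJ)/def2-SVP, a move by +0.2 kcal/mol. Computed alike, 290 steps of its class show a median move of +0.1 kcal/mol; the middle eight tenths reach from -0.1 kcal/mol to +0.5 kcal/mol: this step lies inside that span. The class's median move, +0.1 kcal/mol, is slight, and the allowance is what counts; the barrier at B3LYP-D3(BJ)/def2-SVP of a next step computed alike is estimated by its barrier at B3LYP/def2-SVP with the class's median added, give or take 0.4 kcal/mol: eight of ten or more of the counted steps lay inside. The bare distance between this step's two barriers is 0.2 kcal/mol; with the median added the sum reads 22.5 kcal/mol and misses by 0.1 kcal/mol: within the allowance. This step belongs to the 290 steps counted. This step's barrier is better taken from ωB97M-V/def2-TZVP, which on the same geometries gives 30.6 kcal/mol.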